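`Cl[C:7]#[N+:2][O-:6].CC/[CH:9]=[CH:1]\C`

Five atoms make up the ring in which the bonds change: C7, N2 and O6 from one partner, C9 and C1 from the other. The first partner is `Cl[C:7]#[N+:2][O-:6]`, a linear chain in which C7 carries a chlorine, N2 bears a formal positive charge and O6 a formal negative one. The second partner is `CC/[CH:9]=[CH:1]\C`, an alkene whose C1 carries a methyl group and whose C9 carries an ethyl group, the two on the same side of the double bond.

What has to happen to reach the product `CC[C@@H:9]1[O:6][N:2]=[C:7](Cl)[C@@H:1]1C`? C7-C1 forms and O6-C9 forms, so a ring closes. In the drawn structures the triple bond C7-N2 drops to a double bond, and the double bond C1-C9 drops to a single bond. The methyl and ethyl groups end up on neighbouring ring carbons, and the chlorine stays on C7.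

That leaves the open questions. How does the path run between the two ends? Where on it does the transition state lie, and how high is it? How far apart are the atoms of the two new bonds at different places along the way?

A word on the scale comes in here: by bond order is meant the Wiberg bond order in the IAO basis. The energies need their convention too: barriers are counted from the complex of the two partners; unless something else is named they are given in electronic energy, in the gas phase, at B3LYP-D3(BJ)/def2-SVP.

On the course of the path as a whole, the path runs in one stage. No intermediate is to be looked for between the partners and the five-membered heterocycle.

Now to the reactant end of the path, where the thing to look at is the distance from C7 to C1 and from O6 to C9. In the calculation, 2% into the stretch of the path in which the bonds change, the electronic energy at B3LYP-D3(BJ)/def2-SVP in the gas phase stands at 5.9 kcal/mol above the complex of the two partners; C7-C1 is 2.60 Å long (bond order 0.06), O6-C9 is 2.71 Å long (0.05).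

Where does the top of the climb come? According to the computed path, the transition state comes at 24% of the stretch of the path in which the bonds change, and judged by how far the bond changes have come, the transition state is early.

How high is that top? The saddle point corresponds to an 8.7 kcal/mol barrier in electronic energy above the complex of the two partners at B3LYP-D3(BJ)/def2-SVP in the gas phase. A single-point energy on the same geometry yields an 11.6 kcal/mol barrier in electronic energy above the complex of the two partners at ωB97M-V/def2-TZVP//B3LYP-D3(BJ)/def2-SVP in the gas phase.

When does each new bond pass the middle of its own change? For the carbon-carbon contact, C7-C1 reaches half of its change at 43% of the stretch of the path in which the bonds change. For the oxygen-carbon contact, O6-C9 reaches half of its change at 54% of that stretch.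

The next place to look is the middle of the stretch, beyond the saddle point. The same two distances and their bond orders are again what to read in the molecule, along with the energy relative to the complex. There, 51% into the stretch of the path in which the bonds change, the electronic energy at B3LYP-D3(BJ)/def2-SVP in the gas phase stands at 0.2 kcal/mol below the complex of the two partners; C7-C1 is 1.95 Å long (bond order 0.62), O6-C9 is 2.25 Å long (0.43).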